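Three groups sit on or next to the atoms that react, an acetyl group and two methyl groups. In `CC(=O)/[CH:8]=[N+:2](/C)[O-:1]`, C8 carries an acetyl group and one hydrogen, and a double bond joins it to N2. The carbonyl carbon of the acetyl group is attached directly to C8, so the carbonyl group stands next to a reacting carbon. N2 bears a methyl group and the oxygen O1; N2 is drawn with a formal positive charge and O1 with a formal negative charge. O1 has no other substituent. The partner is propyne, `C[C:5]#[CH:3]`, a chain of three carbons with a triple bond between C3 and C5. C3 is the terminal carbon and carries one hydrogen, and C5 carries the methyl group.

The chain of atoms C8, N2 and O1 takes up the two alkyne carbons at its two ends: the new C8-C3 bond forms at one end, and the new O1-C5 bond forms at the other. In the same step, the C8-N2 double bond drops to a single bond and the C3-C5 triple bond drops to a double bond. The product, `CC(=O)[C@@H:8]1[CH:3]=[C:5](C)[O:1][N:2]1C`, is a five-membered ring that runs C8, N2, O1, C5, C3 and back to C8, and it is drawn with no formal charges. The acetyl group remains on C8, which also keeps its hydrogen and is now a stereocentre between N2 and C3. The methyl group from the first molecule remains on N2, next to the ring oxygen. The methyl group of propyne ends up on C5, the ring carbon bonded to that oxygen, and the hydrogen of the terminal carbon remains on C3, the other carbon of the ring's double bond.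

34 reactions that we have computed ourselves make up a card of this reaction's class: each, as drawn, a 1,3-dipolar cycloaddition of a nitrone to an alkyne, each with a path that joins its two ends; all of them are computed here along the path that bonds the substituted carbon of the alkyne to the oxygen end of the dipole, and vary in the group on the nitrone's carbon and in the group on the triple bond. Energies are electronic energies at ωB97M-V/def2-TZVP//B3LYP-D3(BJ)/def2-SVP in the gas phase; a barrier counts from the separated molecules. The card's barriers have a median of 10.7 kcal/mol; eight of ten lie between 8.3 kcal/mol and 14.9 kcal/mol. The card's test on itself: each member is left out in turn and given the median of the others; the mean absolute error is 1.8 kcal/mol, and 65% of the estimates lie within two kcal/mol. The card's estimate for this reaction, made without it, comes to 10.7 kcal/mol. Its calculated barrier is 11.9 kcal/mol. That lies inside the span of the card's middle eight tenths. The estimate is 1.2 kcal/mol too low; this miss is smaller than the card's mean error, 1.8 kcal/mol. At the saddle point, for C8-C3 eight of ten of the card's reactions have 2.05 Å to 2.23 Å, the card estimates 2.17 Å, and the calculation gives 2.16 Å; for O1-C5 eight of ten of the card's reactions have 2.03 Å to 2.27 Å, the card estimates 2.11 Å, and the calculation gives 2.12 Å. By how far its bonds have changed, this is an early transition state.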